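On the board we have the whole step: `N#Cc1ccc(N2CC[C@@](Cc3ccccc3)([OH:9])C2)cc1Cl.CN(C)c1cc[n+:3]([C:2](C)=O)cc1.CC(=O)[O-:4]>>C[C:2](=O)[O:9][C@]1(Cc2ccccc2)CCN(c2ccc(C#N)c(Cl)c2)C1.CC(=O)[OH:4].CN(C)c1cc[n:3]cc1`. The substrate has a five-membered ring with one nitrogen, and that nitrogen carries a benzene ring bearing a cyano group and a chlorine. O9 and its H9 sit on a ring carbon that also bears the benzyl group. In the second partner the acetyl carbon C2 is bonded to N3 of a pyridinium ring, with a dimethylamino group on the ring opposite N3. A positive charge is drawn on N3, and the negative charge of the acetate is drawn on O4. Between the two sides O9-C2 forms and H9-O4 forms, while C2-N3 breaks and O9-H9 breaks. The change drawn is an acyl transfer from an acyl pyridinium ion to an alcohol, with a carboxylate taking the proton.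

Let us think first with somebody who had only the drawing. The forecaster was shown the structures, the bonds that change, the method and what was asked, but no number. The forecaster pictured a tightly bound ion pair in the gas phase. It reasoned that this attraction would have to be partly given up because charge separation would not be rewarded in the gas phase. The forecaster assumed that the ions would never fully separate. The forecaster judged the acyl pyridinium to be a very strong electrophile, tempered somewhat by the dimethylamino group. It reasoned that the tertiary oxygen would be hindered in its approach to C2. The forecaster concluded that the barrier would be higher than for a primary alcohol.

For the transition state, the forecaster expected C2 to be substantially pyramidalised, like a tetrahedral adduct. It reasoned that C2-N3 should be clearly stretched because the pyridine would leave well once donation from oxygen built up, but it should not be fully broken. The forecaster argued that an alcohol would be much less acidic than acetic acid in the gas phase. It reasoned that the oxygen would become a competent nucleophile only once deprotonated. The forecaster concluded that H9 should therefore sit close to O4, with H9-O4 only slightly longer than a normal hydroxyl bond.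

Now we bring in the computed values. The neural network potential OrbMol v2 provided both geometries and energies. The potential was trained to match ωB97M-V/def2-TZVPD. A small network trained on like steps at the potential's target DFT level corrected the electronic energies. The measure is gas-phase electronic energy, from the minimum at the start of the path; in that minimum the molecules lie together as a single complex.

How high is the step? The calculation yields a barrier of 11.8 kcal/mol. The blind forecast of 14.0 kcal/mol for the barrier proved 2.2 kcal/mol too high. The step as a whole carries a -13.1 kcal/mol reaction energy from start to end of the path, the products lying together as one complex. The start is one located arrangement of the partners, in one conformer, which need not be the lowest.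

We turn to the bonds. GFN2-xTB yielded the Wiberg bond orders. At the new carbon-oxygen contact, the computed structure has O9-C2 measuring 1.96 Å at the saddle point and an O9-C2 bond order of 0.34. The ester linkage carries an O9-C2 length of 1.37 Å at the end of the path. Beside it we write the hydroxyl bond, with an O9-H9 length of 1.00 Å in the path's first minimum and O9-H9 measuring 1.27 Å at the transition state. We add an O9-H9 bond order of 0.33.

The pyridine side comes next, with a C2-N3 bond order of 0.82. On the board we write C2-N3 measuring 1.46 Å in the path's first minimum and C2-N3 measuring 1.53 Å at the transition state. The guess of 1.72 Å for C2-N3 came out 0.19 Å too long.

That leaves the acetate oxygen and its new hydrogen, where we note an H9-O4 bond order of 0.50. The lengths here are H9-O4 measuring 0.98 Å at the product end of the path and H9-O4 measuring 1.15 Å in the transition structure. The guess of 1.08 Å for H9-O4 was 0.07 Å too short. The electronic energies contain no zero-point energy, and a hydrogen moves in this step. The path ends with the pyridine off the carbon, and a shallow adduct in between cannot be ruled out at the reference level.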